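`C[B:7](C)[C@H:2]1[CH:9]=[CH:8][CH:5]=[C:6]1C1CC1>>C[B:7](C)[C@@H:9]1[CH:2]=[C:6](C2CC2)[CH:5]=[CH:8]1`

`C[B:7](C)[C@@H:2]1[CH:9]=[CH:8][CH:5]=[C:6]1c1ccccc1>>C[B:7](C)[C@H:9]1[CH:2]=[C:6](c2ccccc2)[CH:5]=[CH:8]1`

Taken from left to right as drawn, the one reaction is a [1,5]-sigmatropic shift of a boryl group around a cyclopentadiene ring and so is the other.

One group separates the two reactions: the cyclopropyl member bears a cyclopropyl group on C6 where the phenyl member bears a phenyl group. On the left-hand side of each stands a cyclopentadiene ring whose carbon C2 bears a hydrogen and, through B7, a dimethylboryl group. C6, the ring atom that carries the varied group, is bonded to C2, and C9 is the other ring neighbour of C2. The right-hand side of each is an isomer of that molecule, with the dimethylboryl group on C9. In both members, B7-C9 forms and B7-C2 breaks. C2-C6 and C8-C5 each rise to a double bond. C9-C8 and C5-C6 each drop to a single bond. On both sides the varied group stands on an atom of two of these ring bonds, C2-C6 and C5-C6. On the left-hand side C6 stands next to C2, the carbon that holds boron. On the right-hand side C2 stands between C6 and C9, the carbon that holds boron.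

The structures of reactants and products were optimised once, at B3LYP-D3(BJ)/def2-SVP, and their harmonic frequencies come from that level too; a difference of 1.0 kcal/mol or less is too close to call; above that, the lower reaction energy is the more negative or less positive one; the reaction energies compared come from the single level B3LYP-D3(BJ)/def2-SVP, for the gas phase; right-hand side less left-hand side, taken between the reactant and the product, each at its lowest located minimum: that is either member's reaction energy; the zero-point-corrected energy of a molecule is its electronic energy together with what its harmonic vibrations hold at absolute zero.

The cyclopropyl member's reaction energy in electronic energy amounts to 1.1 kcal/mol, the phenyl member's to 2.4 kcal/mol: the cyclopropyl member is lower in reaction energy by 1.3 kcal/mol.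

In the zero-point-corrected energy the cyclopropyl member shows a reaction energy of 1.1 kcal/mol, the phenyl member one of 2.3 kcal/mol; the cyclopropyl member's reaction energy is the lower of the two, by 1.2 kcal/mol.

Subtracting the cyclopropyl member's reaction energy from the phenyl member's gives the energy of a formal exchange: the phenyl member's reaction forwards, the cyclopropyl member's backwards.

Between electronic energy and the zero-point-corrected energy the shifts in reaction energy are 0.0 kcal/mol for the cyclopropyl member, -0.1 kcal/mol for the phenyl member; that takes the difference from +1.3 kcal/mol to +1.2 kcal/mol: a change of 0.1 kcal/mol.

Within the class (65 counted pairs from 50 reactions), the median sizes are 0.1 kcal/mol for the shift of a reaction energy and 0.1 kcal/mol for the change of a difference; in eight pairs out of ten the change stays at 0.3 kcal/mol or less; a lower member can be named in electronic energy in 47 pairs: in the zero-point-corrected energy the same member is lower in 47, the other in none, and the call is too close in none; this pair was itself counted.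

In the case of one more pair from this class, estimate the difference in the zero-point-corrected energy by the one in electronic energy; eight times out of ten the two lie within 0.3 kcal/mol; the ranking is kept in 47 of 47 ranked pairs; for a single reaction energy the median shift, 0.1 kcal/mol, is not above the 0.1 kcal/mol by which a difference changes; whether the harmonic treatment is right in itself, these counts do not say.

This pair's own difference changes by 0.1 kcal/mol between the two settings, within the rule's 0.3 kcal/mol; in electronic energy as in the zero-point-corrected energy, the lower reaction energy belongs to the cyclopropyl member.

How often such an estimate holds was counted on some computed cases of the class; for further cases it may hold less often.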